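`C[C:9](=[O:3])[C:8](c1cccnc1)=[C:5]=[O:2].C[C:1]#[CH:6]>>C[c:9]1[o:3][c:1](C)[cH:6][c:5](=[O:2])[c:8]1-c1cccnc1`

`C[C:9](=[O:3])[C:8](c1cccnc1)=[C:5]=[O:2].CO[C:1]#[CH:6]>>CO[c:1]1[o:3][c:9](C)[c:8](-c2cccnc2)[c:5](=[O:2])[cH:6]1`

The two reactions drawn here belong to one class: read from left to right, each is a [4+2] cycloaddition of an alpha-oxoketene with an alkyne to a 4H-pyran-4-one.

Same in the methyl member and the methoxy member: the ketene partner. Its ketene carbon C5 is double-bonded to O2 and to C8. C8 also carries a pyridine ring and an acetyl group, whose carbonyl carbon is C9 and whose carbonyl oxygen is O3. The other partner in each reaction is a terminal alkyne, with C1 triple-bonded to C6 and a hydrogen on C6.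

Two bonds form in both reactions: O3-C1 and C5-C6. No bond is drawn as breaking outright. O3-C9 drops to a single bond, C8-C5 drops to a single bond, and C9-C8 rises to a double bond. C1-C6 is a triple bond in the alkyne and a double bond in the product.

The one change is the group on C1, an atom that gains a bond: a methyl group in the methyl member, and a methoxy group, attached through its oxygen, in the methoxy member. That group sits directly on a reacting atom.

Each product contains a six-membered ring with one oxygen in it. Going round the ring: O3, C1, C6, C5, C8, C9. C5 is the ring carbonyl carbon, with O2 as its oxygen. The pyridine ring stays on C8 and the methyl group of the acetyl stays on C9. The methyl member's product has methyl groups on both C1 and C9; the methoxy member's has methoxy on C1 and methyl on C9.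

A gap is called only where it is larger than 1.0 kcal/mol; the zero of both barriers is the separated molecules; the level and the medium stay the same throughout: B3LYP-D3(BJ)/def2-SVP, in the gas phase; both kinds of energy are asked on one set of geometries, optimised at B3LYP-D3(BJ)/def2-SVP, with the harmonic frequencies from there; the free energies are for 298.15 K, each molecule taken as an ideal gas at 1 atm; two freely moving molecules have become one body at the saddle point, which trades translation and rotation for vibration, and the free energy counts this trade where the electronic energy does not.

In electronic energy one finds a barrier of 14.4 kcal/mol for the methyl member and of 5.6 kcal/mol for the methoxy member: the two lie 8.8 kcal/mol apart, and the methoxy member has the lower barrier.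

In free energy the barrier is 26.7 kcal/mol for the methyl member and 18.6 kcal/mol for the methoxy member; the methoxy member's is the lower by 8.1 kcal/mol.

The barriers move by +12.3 kcal/mol for the methyl member and by +13.0 kcal/mol for the methoxy member between electronic energy and free energy; the methoxy member's barrier less the methyl member's makes a gap of -8.8 kcal/mol before the change and of -8.1 kcal/mol after, a move of 0.7 kcal/mol.

Taking the counted pairs of the class together, 299 pairs of 216 reactions, the sizes of the moves have these medians: 12.7 kcal/mol for a barrier, 0.5 kcal/mol for a gap; for eight of ten gaps the move is 0.8 kcal/mol or less; the order that is called in electronic energy, in 196 pairs, stands in free energy in 170, is turned round in none and is too close to call in 26; the count holds this pair too.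

Turning to a further pair of the class, the gap in free energy is usually found within 0.8 kcal/mol of the gap in electronic energy; a barrier by itself moves by 12.7 kcal/mol in the median, at least twice as far as a gap (0.5 kcal/mol); the 0.8 kcal/mol comes from the spread of the gaps' moves and holds nothing of the error of the harmonic treatment.

This pair's own move of the gap, 0.7 kcal/mol, lies within the 0.8 kcal/mol of eight in ten; the order of the two holds, with the methoxy member the lower in electronic energy as in free energy.

How often such an estimate holds was counted on some computed cases of the class; for further cases it may hold less often.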